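`C[C:5]#[N+:1][O-:4].CC(=O)[C:9]#[CH:8]`

Note to self: one saddle point, several honest barriers. On the left, a methyl group sits on C5 of `C[C:5]#[N+:1][O-:4]`, and C5 is bound to N1, which carries O4. In `[CH:8]#[C:9]C(C)=O` an acetyl group sits on C9, and C8 at the alkyne end carries only hydrogen. The whole step as drawn: `C[C:5]#[N+:1][O-:4].CC(=O)[C:9]#[CH:8]>>CC(=O)[c:9]1[c:5](C)[n:1][o:4][cH:8]1`. C5-C9 and O4-C8 form. The product `CC(=O)[c:9]1[cH:8][o:4][n:1][c:5]1C` has a five-membered ring of C5, N1, O4, C8 and C9, with the methyl-bearing C5 bonded to the acetyl-bearing C9.

The step drawn here, read from left to right, is a 1,3-dipolar cycloaddition of a nitrile oxide to an alkyne.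

What does one expect from these structures? The forecaster reasoned that the acetyl group would withdraw electron density and make the alkyne a good partner for the dipole. It mistook C9 for the alkyne's electrophilic carbon, which is C8, and C5 for the nitrile oxide's nucleophilic end, which is O4, and so reasoned that the pairing of C5 with C9 should be a reasonable electronic match. The forecaster mistakenly thought the orbital coefficients would favour the other pairing, though the larger ones in the nitrile oxide's HOMO and the alkyne's LUMO, on O4 and C8, favour the drawn pairing. It expected a raised barrier from that supposed mismatch and a penalty for bending the linear nitrile oxide. The forecaster expected the step to release energy because two pi bonds would be traded for two sigma bonds.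

Now for how high the climb is. Unless something else is named, an energy here is an electronic energy at ωB97M-V/def2-TZVP on geometries from B3LYP-D3(BJ)/def2-SVP in the gas phase and a barrier is counted from the separated molecules. The calculation finds a 10.4 kcal/mol barrier at ωB97M-V/def2-TZVP//B3LYP-D3(BJ)/def2-SVP in the gas phase, in electronic energy, above the separated molecules. The blind forecast of 15.0 kcal/mol for the barrier in electronic energy above the separated molecules at ωB97M-V/def2-TZVP//B3LYP-D3(BJ)/def2-SVP in the gas phase turned out 4.6 kcal/mol too high.

Next question: where does the count start? The two partners also meet in a complex at the reactant end of the path, and that minimum is a starting point of its own. The same saddle point then carries a 17.3 kcal/mol barrier at ωB97M-V/def2-TZVP//B3LYP-D3(BJ)/def2-SVP in the gas phase, in electronic energy, above the complex of the two partners. The level used for the geometries has its own gap between these two zeros. Counted from the complex of the two partners the barrier in electronic energy at B3LYP-D3(BJ)/def2-SVP in the gas phase is 9.4 kcal/mol higher than counted from the separated molecules. One caution: in a basis of this size each partner borrows the other's basis functions once the two are close, which lowers the complex and the transition state by a few kcal/mol against the separated molecules (basis-set superposition).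

Now keep the structures and swap the method. Keeping the structures of the saddle point and of the minima on both sides as B3LYP-D3(BJ)/def2-SVP gave them, the barrier in electronic energy above the separated molecules in the gas phase is 6.5 kcal/mol at B3LYP-D3(BJ)/def2-SVP, 10.8 kcal/mol at B3LYP/6-31G(d), 10.0 kcal/mol at ωB97X-D/def2-SVP and 10.4 kcal/mol at ωB97M-V/def2-TZVP. Taking the geometry's own level as the reference, in electronic energy in the gas phase, the change from B3LYP-D3(BJ)/def2-SVP to B3LYP/6-31G(d)//B3LYP-D3(BJ)/def2-SVP raises the barrier, counted from the separated molecules, by 4.3 kcal/mol. The other double-zeta comparison runs the same way: in electronic energy in the gas phase, the change from B3LYP-D3(BJ)/def2-SVP to ωB97X-D/def2-SVP//B3LYP-D3(BJ)/def2-SVP raises the barrier, counted from the separated molecules, by 3.5 kcal/mol.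

One last swap remains. For acetonitrile, at B3LYP-D3(BJ)/def2-SVP, in electronic energy, a conductor-like polarizable continuum model of acetonitrile in place of the gas phase raises the barrier, counted from the separated molecules, by 3.7 kcal/mol, and at B3LYP-D3(BJ)/def2-SVP, in electronic energy, the SMD (solvation model based on density) continuum model of acetonitrile in place of the gas phase raises the barrier, counted from the separated molecules, by 3.7 kcal/mol. For toluene, at B3LYP-D3(BJ)/def2-SVP, in electronic energy, a conductor-like polarizable continuum model of toluene in place of the gas phase raises the barrier, counted from the separated molecules, by 1.9 kcal/mol, and at B3LYP-D3(BJ)/def2-SVP, in electronic energy, the SMD (solvation model based on density) continuum model of toluene in place of the gas phase raises the barrier, counted from the separated molecules, by 2.6 kcal/mol.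

That leaves where the step leads, the closed ring. The path ends with a -81.6 kcal/mol reaction energy at ωB97M-V/def2-TZVP//B3LYP-D3(BJ)/def2-SVP in the gas phase, in electronic energy, between the minima at the two ends of the path. The geometry's own level has a -76.6 kcal/mol reaction energy at B3LYP-D3(BJ)/def2-SVP in the gas phase, in electronic energy, between the minima at the two ends of the path. The two sides as free molecules show a -88.5 kcal/mol reaction energy at ωB97M-V/def2-TZVP//B3LYP-D3(BJ)/def2-SVP in the gas phase, in electronic energy, between the separate, relaxed molecules of the two sides. The blind forecast of -72.0 kcal/mol for the reaction energy in electronic energy between the separate, relaxed molecules of the two sides at ωB97M-V/def2-TZVP//B3LYP-D3(BJ)/def2-SVP in the gas phase turned out 16.5 kcal/mol too high.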